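`c1ccc([C@@H:5]2[CH:9]=[CH:7][O:8]2)nc1`

Notes to self, reading the groups off the drawing: the small ring carries one substituent, a pyridine ring on C5, and C9 and C7 bear only hydrogen beyond their ring bonds. The labelled step: `c1ccc([C@@H:5]2[CH:9]=[CH:7][O:8]2)nc1>>c1ccc(/[CH:5]=[CH:9]\[CH:7]=[O:8])nc1`. As drawn, from left to right, this step is a four-electron ring opening of a 2H-oxete.

The reactant, `c1ccc([C@@H:5]2[CH:9]=[CH:7][O:8]2)nc1`, has a four-membered ring made of C5, C9, C7 and O8. C5 is the one saturated ring atom and the one stereocentre. It holds a hydrogen, the ring oxygen O8, the alkene carbon C9, and the pyridine ring, joined through the ring carbon next to the pyridine nitrogen. That nitrogen stands two bonds from C5, and none of its bonds is among those that change. C9 and C7 are the two alkene carbons of the ring, each with one hydrogen. C7 is also bonded to O8, so the oxygen links C7 and C5 and closes the ring.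

Now the bonds. O8-C5 breaks, and this is the one bond lost outright; no new connection between atoms forms. O8-C7 rises to a double bond. C9-C5 rises to a double bond. C7-C9 drops to a single bond.

The product, `c1ccc(/[CH:5]=[CH:9]\[CH:7]=[O:8])nc1`, is an open chain and an isomer of the reactant. C7 now bears a doubly bonded oxygen as an aldehyde group, and C5 is an alkene carbon with its hydrogen and the pyridine ring. Across C5-C9, the pyridine ring and the aldehyde carbon stand cis as drawn.

Both barriers are electronic energies in the gas phase, counted from the reactant at its lowest located minimum, on geometries from B3LYP-D3(BJ)/def2-SVP. At B3LYP-D3(BJ)/def2-SVP this step's barrier is 27.5 kcal/mol, at B3LYP-D3(BJ)/def2-TZVP 25.8 kcal/mol: a move by -1.7 kcal/mol. Among the 206 steps of its class computed alike the median move is -1.8 kcal/mol; between -2.4 kcal/mol and -1.3 kcal/mol lie eight of ten: this step lies inside that span. For a next step of this class computed alike: add the class's median to the barrier at B3LYP-D3(BJ)/def2-SVP and allow for 0.6 kcal/mol: so near the sum came to the barrier at B3LYP-D3(BJ)/def2-TZVP in eight of ten or more of these steps. This step's own sum, 25.7 kcal/mol, misses its barrier at B3LYP-D3(BJ)/def2-TZVP by 0.1 kcal/mol: within the allowance.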